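In `[CH:1]#[N+:4][NH-:3].COB(OC)/[CH:8]=[CH:2]/C>>COB(OC)[C@@H:8]1[NH:3][N:4]=[CH:1][C@H:2]1C`, a dimethoxyboryl group sits on C8 and a methyl group on C2, the two alkene carbons, while C1 and N3 at the ends of the other partner each carry one hydrogen. As drawn, from left to right, this step is a 1,3-dipolar cycloaddition of a nitrile imine to an alkene. The nitrile imine is an open chain in which C1 is triply bonded to N4, N4 carries a formal positive charge, and N3 carries a formal negative charge. The alkene is a boronic ester, with two methoxy groups on boron, and its methyl and boryl groups are drawn trans across the C2-C8 double bond. The product is a single neutral molecule built on a five-membered ring of C1, C2, C8, N3 and N4. Two bonds are new: C1-C2 forms between the carbon end of the chain and the methyl-bearing alkene carbon, and N3-C8 forms between the nitrogen end and the boron-bearing carbon. C2-C8 drops to a single bond. C1-N4 is a double bond in the ring, with one of its three drawn bonds gone. The formal charges on N3 and N4 are absent from the product. C2 and C8 are stereocentres in the product, each with its configuration drawn. The energies are electronic, in the gas phase; by reaction energy is meant the difference between the separate, relaxed molecules of the two sides; only the level of the energy changes: the geometries are those of B3LYP-D3(BJ)/def2-SVP. The reaction energy of this step is -57.3 kcal/mol at B3LYP-D3(BJ)/def2-SVP, -51.3 kcal/mol at B3LYP-D3(BJ)/def2-TZVP; the shift is +6.0 kcal/mol. For this class (323 counted steps), the median shift is +6.8 kcal/mol, with eight of ten between +5.8 kcal/mol and +9.1 kcal/mol; among those counted, this step lies inside that span. For a further step of this class, the estimate of the reaction energy at B3LYP-D3(BJ)/def2-TZVP is the value at B3LYP-D3(BJ)/def2-SVP plus 6.8 kcal/mol; the margin is 2.3 kcal/mol, that span's farthest reach from its median; the margin is on the shift between the two levels alone, not on how accurate either level is. Applied to this step, the rule turns -57.3 kcal/mol into -50.5 kcal/mol (plus 6.8 kcal/mol); at B3LYP-D3(BJ)/def2-TZVP the calculation gives -51.3 kcal/mol, a gap of 0.8 kcal/mol, inside the margin. B3LYP-D3(BJ)/def2-TZVP puts this step's reaction energy too high: on the same geometries ωB97M-V/def2-TZVP gives -62.6 kcal/mol.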